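Start with the drawn reactant, `O[C@H]1[C@H]2[CH2:9][O:2][C@@H]12`. It is a small fused bicycle: a three-membered carbon ring that carries a hydroxyl group, joined along one edge to a four-membered ring that holds the ether oxygen O2. The reacting carbon C9 is the methylene group of that ether ring. It is bonded to O2 on one side and to a cyclopropane carbon on the other, and it carries the two hydrogens H9a and H9b. The hydroxyl group sits on the cyclopropane carbon that belongs to neither the methylene nor the oxygen side, two bonds away from C9.

With labels the step is `O[C@@H]1[C@H]2[C@@H]1[CH2:9][O:2]2>>[H][H].O[C@@H]1[C@H]2[C@@H]1[C-:9]=[O+:2]2`. Both hydrogens leave the same carbon: C9-H9a breaks, C9-H9b breaks, and H9a-H9b forms, giving the hydrogen molecule `[H][H]`. What stays is `O[C@H]1[C@H]2[C-:9]=[O+:2][C@@H]12`, drawn with a negative formal charge on C9 and a positive one on O2, and in the drawing C9-O2 rises to a double bond. At the saddle point the reacting atoms C9, H9a and H9b form a ring of three atoms.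

A carbon stripped of two hydrogens, with only its neighbouring oxygen to lean on: how high is the climb, and how much of it stays in the products? And how does the answer move when the same structures are handed to another functional?

A word on bookkeeping before any energy: unless something else is named, an energy here is an electronic energy at B3LYP-D3(BJ)/def2-SVP in the gas phase, and a barrier is counted from the minimum at the reactant end of the path. The saddle point and the minima on both sides were optimised there; the other levels are single points on those structures.

For the climb the calculation gives a barrier of 86.2 kcal/mol in electronic energy above the minimum at the reactant end of the path at B3LYP-D3(BJ)/def2-SVP in the gas phase. For the change from end to end it gives a reaction energy of 79.8 kcal/mol in electronic energy between the minima at the two ends of the path at B3LYP-D3(BJ)/def2-SVP in the gas phase.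

What does the dispersion correction contribute? With that term left out, the calculation gives a barrier of 86.9 kcal/mol in electronic energy above the minimum at the reactant end of the path at B3LYP/def2-SVP//B3LYP-D3(BJ)/def2-SVP in the gas phase, and at B3LYP-D3(BJ)/def2-SVP, in electronic energy, the D3(BJ) dispersion term moves the barrier, counted from the minimum at the reactant end of the path, by 0.7 kcal/mol, which counts as about the same. The matching end-to-end value is a reaction energy of 79.6 kcal/mol in electronic energy between the minima at the two ends of the path at B3LYP/def2-SVP//B3LYP-D3(BJ)/def2-SVP in the gas phase.

Next functional, together with the triple-zeta basis set. Here the calculation gives a barrier of 94.8 kcal/mol in electronic energy above the minimum at the reactant end of the path at M06-2X/def2-TZVP//B3LYP-D3(BJ)/def2-SVP in the gas phase. As for the shift, going from B3LYP-D3(BJ)/def2-SVP to M06-2X/def2-TZVP//B3LYP-D3(BJ)/def2-SVP, in electronic energy in the gas phase, raises the barrier, counted from the minimum at the reactant end of the path, by 8.6 kcal/mol. Between the ends of the path it finds a reaction energy of 79.3 kcal/mol in electronic energy between the minima at the two ends of the path at M06-2X/def2-TZVP//B3LYP-D3(BJ)/def2-SVP in the gas phase.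

The third functional comes with the same triple-zeta basis set. The calculation gives a barrier of 91.9 kcal/mol in electronic energy above the minimum at the reactant end of the path at ωB97M-V/def2-TZVP//B3LYP-D3(BJ)/def2-SVP in the gas phase and, for the two ends, a reaction energy of 77.5 kcal/mol in electronic energy between the minima at the two ends of the path at ωB97M-V/def2-TZVP//B3LYP-D3(BJ)/def2-SVP in the gas phase. Against the starting level, going from B3LYP-D3(BJ)/def2-SVP to ωB97M-V/def2-TZVP//B3LYP-D3(BJ)/def2-SVP, in electronic energy in the gas phase, raises the barrier, counted from the minimum at the reactant end of the path, by 5.7 kcal/mol.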